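I start with what is drawn. The azide is `N#Cc1ccc([N:4]=[N+:9]=[N-:3])cc1`. N4 carries the benzene ring, and that ring has a cyano group para to it. N9 stands in the middle of the chain with a formal plus charge. N3 stands at the end of the chain with a formal minus charge and no substituent. The alkyne is `c1cc([C:7]#[CH:1])co1`. C7 carries the furan ring, bonded through a ring carbon that is not next to the oxygen. C1 carries a single hydrogen.

Each end of the azide can meet either end of the alkyne, so I have two ways to close a ring. The substituted carbon at terminal nitrogen path is `N#Cc1ccc([N:4]=[N+:9]=[N-:3])cc1.c1cc([C:7]#[CH:1])co1>>N#Cc1ccc(-[n:4]2[n:9][n:3][c:7](-c3ccoc3)[cH:1]2)cc1`. There N4-C1 forms and N3-C7 forms. The hydrogen-bearing carbon ends up bonded to N4, and the furan ring ends up on the carbon bonded to N3. The substituted carbon at substituted nitrogen path is `N#Cc1ccc([N:4]=[N+:9]=[N-:3])cc1.c1cc([C:7]#[CH:1])co1>>N#Cc1ccc(-[n:4]2[n:9][n:3][cH:1][c:7]2-c2ccoc2)cc1`. There N4-C7 forms and N3-C1 forms. The furan ring and the cyanophenyl ring end up on neighbouring ring atoms. Each product holds a five-membered ring.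

What should the structures do at this fork? The forecaster reasoned that the cyano group would make the azide the acceptor and the furyl alkyne the donor. It reasoned that this orbital pairing would favour N4 meeting C7 and judged the effect too small to decide. The forecaster argued that the furan ring would press against the cyanophenyl ring where N4 meets C7, and that both rings would have to twist. It thought that both rings would stay planar where N3 meets C7. The forecaster expected that the substituted carbon at terminal nitrogen path would have the lower barrier, and it guessed a gap between the two.

Energies are given in electronic energy at ωB97M-V/def2-TZVP//B3LYP-D3(BJ)/def2-SVP in the gas phase and a barrier is counted from the separated molecules, unless something else is named. The order of the two barriers: the blind forecast that the substituted carbon at terminal nitrogen path would have the lower barrier does not hold: the barrier in electronic energy above the separated molecules at ωB97M-V/def2-TZVP//B3LYP-D3(BJ)/def2-SVP in the gas phase on the substituted carbon at substituted nitrogen path, 18.6 kcal/mol, is lower than that on the substituted carbon at terminal nitrogen path, 19.9 kcal/mol. The blind forecast of 1.3 kcal/mol for the gap by which the substituted carbon at terminal nitrogen path would lie below the other, both barriers taken in electronic energy above the separated molecules at ωB97M-V/def2-TZVP//B3LYP-D3(BJ)/def2-SVP in the gas phase, came out 2.6 kcal/mol too large.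

I commit to the computed ranking now. The substituted carbon at substituted nitrogen path is favoured over the substituted carbon at terminal nitrogen path, of the paths computed. In numbers, the barrier in electronic energy above the separated molecules at ωB97M-V/def2-TZVP//B3LYP-D3(BJ)/def2-SVP in the gas phase of the substituted carbon at substituted nitrogen path lies 1.3 kcal/mol below that of the substituted carbon at terminal nitrogen path.

I want the same pair of barriers at the level that made the geometries. The barrier in electronic energy above the separated molecules at B3LYP-D3(BJ)/def2-SVP in the gas phase on the substituted carbon at substituted nitrogen path, 12.1 kcal/mol, is lower than that on the substituted carbon at terminal nitrogen path, 13.8 kcal/mol.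

What do the two ends of the arrows come to? The reaction energy in electronic energy between the separate, relaxed molecules of the two sides at ωB97M-V/def2-TZVP//B3LYP-D3(BJ)/def2-SVP in the gas phase on the substituted carbon at terminal nitrogen path, -71.0 kcal/mol, and that on the substituted carbon at substituted nitrogen path, -70.1 kcal/mol, are about the same.

Now I go to the saddle points. I need a scale for bonds and charges. Bond orders are Wiberg bond orders in the IAO basis and charges are IAO charges, at B3LYP-D3(BJ)/def2-SVP. Where on the way to the ring does each saddle point stand? The transition state is early in both paths. I put two quantities to one side at once. The two paths are about the same in the mean share of their change in bond order that the two forming bonds have made and the charge on N3, all at the transition state.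

What differs? I look at how evenly each pair of new bonds forms. The synchronicity at the transition state of the substituted carbon at substituted nitrogen path, 0.76, is smaller than that at the transition state of the substituted carbon at terminal nitrogen path, 0.97. I can name the pair on one path: N3-C7 and N4-C1 are about equally far along at the transition state of the substituted carbon at terminal nitrogen path.

Then the charges. I start at N4, the nitrogen that carries the ring. The charge on N4 at the transition state of the substituted carbon at terminal nitrogen path, -0.17 e, is more positive than that at the transition state of the substituted carbon at substituted nitrogen path, -0.20 e. I move to the alkyne carbons. They carry -0.18 e on C1 at the transition state of the substituted carbon at terminal nitrogen path and -0.03 e on C7. The same two carbons at the rival saddle point carry 0.00 e on C7 at the transition state of the substituted carbon at substituted nitrogen path and -0.20 e on C1.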